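The step as drawn is `CC(C)[C:6]#[N+:9][CH-:5]/[CH:4]=[N:3]/C>>CC(C)[c:6]1[n:3](C)[cH:4][cH:5][n:9]1`. As drawn, from left to right, this step is a ring closure of a C-imidoyl nitrile ylide to an imidazole. An isopropyl group sits on C6 and a methyl group on N3, the two atoms at the ends of the open chain of the reactant. Between them lie N9, C5 and C4, and C5 and C4 carry one hydrogen each. N9 carries a formal positive charge and C5 a formal negative charge. C6-N9 is drawn as a triple bond on this side and C4-N3 as a double bond. On the product side the ends of the chain are joined: C6-N3 forms, and no bond is lost outright. C4-N3 drops to a single bond, C5-C4 rises to a double bond, and C6-N9 is drawn as a double bond. The product has a five-membered ring of three carbons and two nitrogens, and it carries no formal charge. In this class one molecule becomes another; a single level serves throughout, B3LYP-D3(BJ)/def2-SVP in the gas phase, for geometries and harmonic frequencies too; for both reaction energies the reactant side's energy is taken off the product side's: a difference between the reactant and the product, each at its lowest located minimum. This step's reaction energy is -58.2 kcal/mol in electronic energy and -55.5 kcal/mol with zero-point energy: a correction of +2.7 kcal/mol. The correction is a change in zero-point energy, the energy that every vibration keeps even at absolute zero: no molecule is gained or lost here, so the correction reflects stiffer or softer vibrations, not more or fewer of them. Across all classes, over 17,607 computed steps in which one molecule becomes another (none larger than 26 non-hydrogen atoms), the corrections centre on a median of 0.0 kcal/mol, with four in five between -0.9 kcal/mol and +1.9 kcal/mol; a step of an unknown class can go by the rule by the count of molecules: its electronic reaction energy alone, with a margin of 1.9 kcal/mol. Among 77 counted steps of this class the median correction is +3.0 kcal/mol; +2.7 kcal/mol to +3.3 kcal/mol holds four in five; this step lies at the lower end of that range. Knowing the class sharpens the estimate: add 3.0 kcal/mol to the electronic reaction energy of a further step to reach the one with zero-point energy, margin 0.3 kcal/mol, and at least four in five of the counted corrections lie that near the median; the two margins come from how far the corrections scatter; the error of the level itself is in neither. Here the rule by the count of molecules leaves -58.2 kcal/mol as it stands, and the calculation gives -55.5 kcal/mol: a gap of 2.7 kcal/mol, outside that rule's margin of 1.9 kcal/mol. With the class's median instead, -58.2 kcal/mol plus 3.0 kcal/mol makes -55.2 kcal/mol, 0.3 kcal/mol away from the computed -55.5 kcal/mol, inside the class's margin of 0.3 kcal/mol; the nearer estimate is the class's. B3LYP-D3(BJ)/def2-SVP puts this step's electronic reaction energy too high: on the same geometries ωB97M-V/def2-TZVP gives -65.8 kcal/mol.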